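Bonds to make and break in `COC(OC)[C@@H:9](C)[OH:6].C[CH:8]=[O:1]>>COC(OC)[C:9](C)=[O:6].C[CH2:8][OH:1]`: H9-C8 and H6-O1 form, H9-C9 and O6-H6 break.

As drawn, from left to right, this step is an uncatalysed transfer of two hydrogens from an alcohol to a carbonyl group.

Each molecule in turn, for later me. The alcohol is `COC(OC)[C@@H:9](C)[OH:6]`. Its reacting carbon is C9, a secondary carbinol carbon that holds four groups: the hydroxyl oxygen O6, the hydrogen H9, a methyl group and a dimethoxymethyl group. That dimethoxymethyl group is one carbon bearing two methoxy groups and one hydrogen, and it is bonded directly to C9. O6 holds H6, the hydroxyl hydrogen. C9 is drawn as a stereocentre.

The carbonyl partner is `C[CH:8]=[O:1]`, which is acetaldehyde. Its reacting carbon C8 holds a methyl group and one hydrogen, and it is double-bonded to O1.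

Now the bookkeeping of the hydrogens. H9 starts on C9 and ends on C8, so this one goes from carbon to carbon. H6 starts on O6 and ends on O1, so this one goes from oxygen to oxygen. Two bonds form, two break, and two more change their order: C9-O6 rises to a double bond, and C8-O1 drops to a single bond.

The products are `COC(OC)[C:9](C)=[O:6]` and `C[CH2:8][OH:1]`. The first is a ketone: C9 is now a carbonyl carbon bearing the methyl group and the dimethoxymethyl group, double-bonded to O6, and it carries no stereo mark. The second is ethanol: C8 holds its methyl group, its original hydrogen, the former H9 and O1, and O1 holds the former H6.

Comparing the two reacting carbons as drawn: each bears a methyl group, and C9 alone has the dimethoxymethyl group beside it, with its two methoxy oxygens one carbon away from C9. C8 has a plain hydrogen in that position. None of the bonds inside the dimethoxymethyl group changes, and the same goes for both methyl groups.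

Energies are electronic, at B3LYP-D3(BJ)/def2-SVP in the gas phase, counted from the complex of the two partners; how far a bond has come means the share made of its change in Wiberg bond order between the path's two ends.

The step has a barrier of 26.8 kcal/mol and a reaction energy of -2.2 kcal/mol.

The saddle point in numbers: H9-C8 1.34 Å (bond order 0.46), H6-O1 1.19 Å (bond order 0.44), H9-C9 1.33 Å (bond order 0.46) and O6-H6 1.20 Å (bond order 0.43).

At the saddle point the four forming and breaking bonds have come 51% of their way on the mean; its class, 40 steps computed alike, has a median of 51%, with eight of ten from 47% to 54%: this step lies inside that span.

Of these steps the half with a reaction energy of +5.8 kcal/mol or under has its saddle points at a median of 50%, the other half at 53%: in this class the bonds have come less far at the saddle points of the less uphill steps; this step is of the less uphill half.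

Three classes, computed alike and ordered by their median reaction energies, each with that median and, behind it, the median of how far the bonds have come at its saddle points: a 1,3-dipolar cycloaddition of an azomethine imine to an alkyne, 57 steps: -58.7 kcal/mol, 24%; a transfer of two hydrogens from an amine borane to an imine, 53 steps: -19.8 kcal/mol, 38%; this step's class, 40 steps: +5.8 kcal/mol, 51%.

Within 4 points of the median of this step's class: there lie eight of ten or more of its steps, and so much a next step of the class has to allow for; less far the less uphill that next step is.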